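What barrier and what transition state belong to the step `CN(O)[C:2](N)=[O:5].[CH3:7][CH2:9][OH:3]>>[CH2:7]=[CH2:9].CN(O)[C:2](N)([OH:5])[OH:3]`? The forecaster could see the two structures, the bonds that change, the level of theory and the medium; it could see no number of the calculation. Partner A is `CN(O)[C:2](N)=[O:5]`, which bears C2 and O5, and partner B is `[CH3:7][CH2:9][OH:3]`, which bears O3, H7, C7 and C9. In partner A, C2 is double-bonded to O5 and also bears an amino group and a nitrogen carrying a methyl group and a hydroxyl group. In partner B, O3 is the hydroxyl oxygen on C9, and H7 is a hydrogen of the methyl carbon C7. Read off the drawing, O3-C2 and H7-O5 form, and C7-H7 and C9-O3 break. C2-O5 drops to a single bond and C9-C7 rises to a double bond. The carbons C7 and C9 leave as `C=C`, and C2 ends in `CN(O)C(N)(O)O` as a carbon with four single bonds. The reacting atoms form a ring of six atoms at the transition state.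

The forecaster reasoned that the amino and hydroxyamino nitrogens would donate into the carbonyl, and that this would leave C2 poorly electrophilic and O5 basic. The forecaster argued that the cost should be electronic, since a saturated carbon-oxygen bond would have to break with no ionic assistance. It expected a barrier in the range of neutral thermal fragmentations of alcohols. The forecaster weighed the bonds lost against the bonds gained and concluded that the step would be uphill. It inferred a late transition state from that balance. The hydrogen transfer should be far advanced, with H7-O5 near a stretched hydroxyl bond. The new O3-C2 bond should be well formed but should still be longer than a normal single bond.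

Energies come next, and what follows is electronic energy at M06-2X/def2-TZVP on geometries from B3LYP-D3(BJ)/def2-SVP in the gas phase wherever nothing else is named, with each barrier counted from the separated molecules. The step as a whole comes with a 21.3 kcal/mol reaction energy in electronic energy between the separate, relaxed molecules of the two sides at M06-2X/def2-TZVP//B3LYP-D3(BJ)/def2-SVP in the gas phase. The calculation first gives a 66.9 kcal/mol barrier in electronic energy above the separated molecules at B3LYP-D3(BJ)/def2-SVP in the gas phase. The barrier that answers the question is a 72.4 kcal/mol barrier in electronic energy above the separated molecules at M06-2X/def2-TZVP//B3LYP-D3(BJ)/def2-SVP in the gas phase. The blind forecast of 61.0 kcal/mol for the barrier in electronic energy above the separated molecules at M06-2X/def2-TZVP//B3LYP-D3(BJ)/def2-SVP in the gas phase lies 11.4 kcal/mol under the calculated value.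

Reaching the geometry of the saddle point costs each partner energy, and the electronic distortion energy of partner B at B3LYP-D3(BJ)/def2-SVP in the gas phase, 55.5 kcal/mol, is larger than that of partner A, 51.3 kcal/mol. Beside these distortions stands an electronic interaction energy of -39.8 kcal/mol between the two distorted partners at the transition state at B3LYP-D3(BJ)/def2-SVP in the gas phase. The frontier orbitals offer a further comparison: the gap from the HOMO of partner B to the LUMO of partner A at B3LYP-D3(BJ)/def2-SVP, 7.9 eV, is larger than the gap from the HOMO of partner A to the LUMO of partner B at B3LYP-D3(BJ)/def2-SVP, 7.4 eV.

Now the bonds themselves. The optimised structure has O3-C2 measuring 1.56 Å at the transition state, beside O3-C2 measuring 1.40 Å at the product end of the path. The blind forecast of 1.78 Å for O3-C2 at the transition state is 0.22 Å longer than the calculated value. For the new bond to hydrogen, the saddle point shows H7-O5 measuring 1.35 Å, beside H7-O5 measuring 0.97 Å at the product end of the path. The blind forecast of 1.22 Å for H7-O5 at the transition state is 0.13 Å shorter than the calculated value. The bond that H7 leaves runs from C7-H7 measuring 1.10 Å at the reactant end of the path to C7-H7 measuring 1.28 Å at the transition state. The bond that O3 leaves runs from C9-O3 measuring 1.43 Å at the reactant end of the path to C9-O3 measuring 1.91 Å at the transition state.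

The remaining question is how far each bond has come. Charges are IAO charges and bond orders are Wiberg bond orders in the IAO basis, at B3LYP-D3(BJ)/def2-SVP. O3-C2 has made 72% of its change in bond order at the transition state, and H7-O5 has made 40% of its change in bond order. C7-H7 has made 46% of its change in bond order, and C9-O3 has made 55% of its change in bond order. The four forming and breaking bonds have made 53% of their change in bond order on average. The blind forecast that the transition state would be late does not hold: this is a central transition state.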